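`C1CC1[C@@H:2]1[CH:4]=[CH:3][CH:5]=[CH:7]1`

Notes to self, starting from the drawing. C2 carries a cyclopropyl group and H2, and its two ring neighbours are C4 and C7, each with one hydrogen and no other group. C3 and C5 also carry one hydrogen each. The reactant ring has five members, all carbon, and holds two double bonds joined through a single bond, plus one saturated carbon. That saturated carbon is C2. The double bonds are C4-C3 and C5-C7, and C3-C5 is the single bond linking them. The whole step as drawn: `C1CC1[C@@H:2]1[CH:4]=[CH:3][CH:5]=[CH:7]1>>C1CC1[C:2]1=[CH:4][CH:3]=[CH:5][CH2:7]1`. As drawn, from left to right, this step is a [1,5]-sigmatropic hydrogen shift.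

Now the bonds. H2 leaves C2 and ends up on C7, the ring neighbour: H2-C2 breaks and H2-C7 forms. That is one bond formed and one broken, and the other four changes are changes of bond order inside the ring. C2-C4 rises to a double bond. C3-C5 rises to a double bond. C4-C3 drops to a single bond, and C5-C7 drops to a single bond. Both sides are neutral, and the two molecules are isomers. The cyclopropyl group keeps all its bonds as drawn, and its three-membered ring stays closed. New in the product `[CH:3]1=[CH:5][CH2:7][C:2](C2CC2)=[CH:4]1`: C2 is now a double-bond carbon bearing the cyclopropyl group and no hydrogen, and C7 is now the saturated ring carbon, bearing the former H2 beside the hydrogen it had from the start.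

Gas phase, electronic energies, barriers from the reactant at its lowest located minimum; the geometries come from B3LYP-D3(BJ)/def2-SVP. The barrier of this step: 24.2 kcal/mol at B3LYP-D3(BJ)/def2-SVP; 25.2 kcal/mol at B3LYP-D3(BJ)/def2-TZVP; the move, +1.0 kcal/mol. Over 502 steps of the class, computed alike, that change has a median of +1.4 kcal/mol; its middle eight tenths run from +0.7 kcal/mol to +1.9 kcal/mol: this step lies inside that span. Add the class's median to a barrier at B3LYP-D3(BJ)/def2-SVP: in eight of ten or more of these steps the sum lay within 0.7 kcal/mol of the barrier at B3LYP-D3(BJ)/def2-TZVP; on a next step of the class allow for as much. Held against this step: the sum, 25.6 kcal/mol, lies 0.4 kcal/mol from the barrier at B3LYP-D3(BJ)/def2-TZVP, 25.2 kcal/mol: inside the allowance.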